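A: Take `C[c:4]1[n:3][c:9](N)[c:2](N)[nH:5]1`, a five-membered ring. C4 bears a methyl group and lies between N3 and N5, and N5 carries the ring hydrogen. C9 and C2 are neighbours, each with an amino group.

B: And the product?

A: `[H]/[N:5]=[C:2](\N)[C:9]1(N)[N:3]=[C:4]1C`. A three-membered ring of C9, N3 and C4 remains. C9 keeps its amino group and holds C2 outside the ring, with C2 now part of an amidine unit that ends at N5.

B: Then read the bond changes off the two drawings.

A: C9-C4 forms. N5-C4 breaks. C2-C9 drops to a single bond, and N5-C2 rises to a double bond. N5 keeps its hydrogen throughout.

B: So one ring opens at N5 while another closes across C9 and C4. Where were the geometries found?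

A: The saddle point and the minima on both sides were optimised at B3LYP-D3(BJ)/def2-SVP; every other level is a single point on those structures.

B: Then two things are open. By how much does the barrier differ at each of the other levels? And how high is it at each?

A: The convention comes before any energy: barriers are counted from the minimum at the reactant end of the path; unless something else is named they are given in electronic energy, in the gas phase, at B3LYP-D3(BJ)/def2-SVP.

B: Start with the shifts, beginning with the level that keeps the basis set of the optimisation.

A: For that one, in electronic energy in the gas phase, the change from B3LYP-D3(BJ)/def2-SVP to B3LYP/def2-SVP//B3LYP-D3(BJ)/def2-SVP moves the barrier, counted from the minimum at the reactant end of the path, by 0.3 kcal/mol, which counts as about the same.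

B: Next the two levels with the other basis set.

A: In electronic energy in the gas phase, the change from B3LYP-D3(BJ)/def2-SVP to M06-2X/def2-TZVP//B3LYP-D3(BJ)/def2-SVP moves the barrier, counted from the minimum at the reactant end of the path, by 0.2 kcal/mol, which counts as about the same.

B: And the remaining one?

A: In electronic energy in the gas phase, the change from B3LYP-D3(BJ)/def2-SVP to ωB97M-V/def2-TZVP//B3LYP-D3(BJ)/def2-SVP moves the barrier, counted from the minimum at the reactant end of the path, by 0.6 kcal/mol, which counts as about the same.

B: Now the barriers themselves, in that order of levels.

A: For this ring contraction, with the saddle point and the minima on both sides kept as optimised at B3LYP-D3(BJ)/def2-SVP, the barrier in electronic energy above the minimum at the reactant end of the path in the gas phase comes to 89.6 kcal/mol at B3LYP-D3(BJ)/def2-SVP, 89.8 kcal/mol at B3LYP/def2-SVP, 89.7 kcal/mol at M06-2X/def2-TZVP and 88.9 kcal/mol at ωB97M-V/def2-TZVP.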